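`[CH:6]#[N+:8][CH2-:9].CC(=O)N(C)C[C:4]#[CH:2]>>CC(=O)N(C)C[C:4]1=[CH:2][CH2:9][N:8]=[CH:6]1`

`[CH:6]#[N+:8][CH2-:9].c1ccc(CC[C:4]#[CH:2])cc1>>c1ccc(CC[C:4]2=[CH:2][CH2:9][N:8]=[CH:6]2)cc1`

The two reactions drawn here belong to one class: read from left to right, each is a 1,3-dipolar cycloaddition of a nitrile ylide to an alkyne.

The acetyl(methyl)amino member and the benzyl member start from one and the same nitrile ylide. In this molecule C6, a carbon with one hydrogen, is triply bonded to the positively charged N8, and N8 is joined to C9, a methylene carbon with the negative formal charge. Each alkyne ends in C2, which carries one hydrogen and is triply bonded to C4. In both reactions C6-C4 forms and C9-C2 forms, and no bond breaks. C4-C2 is a triple bond in the alkyne and a double bond in the product, and C6-N8 likewise drops from a triple to a double bond. Each product holds a five-membered ring of four carbons and one nitrogen, with one carbon-carbon double bond and one carbon-nitrogen double bond. The two members differ in one group, which sits on the methylene carbon attached to C4. In the acetyl(methyl)amino member, that methylene carbon carries the nitrogen of the acetyl(methyl)amino group. In the benzyl member, it carries the benzyl group, a second methylene bearing a phenyl ring. The changed group thus stands one carbon away from C4, an atom that gains a bond, and it remains in that position in the product.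

Which barrier is the lower is said only for gaps over 1.0 kcal/mol; both media are asked on one set of geometries, optimised in the gas phase; the barriers are told in electronic energy, all of them at B3LYP-D3(BJ)/def2-SVP; either member's barrier starts from the separated molecules.

In the gas phase one finds a barrier of 3.8 kcal/mol for the acetyl(methyl)amino member and of 5.4 kcal/mol for the benzyl member, a gap of 1.6 kcal/mol with the acetyl(methyl)amino member as the lower.

The barriers in a conductor-like polarizable continuum model of acetonitrile are 7.0 kcal/mol for the acetyl(methyl)amino member and 8.7 kcal/mol for the benzyl member; the gap is 1.7 kcal/mol, and the lower barrier is the acetyl(methyl)amino member's.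

Set against the gas phase, the conductor-like model of acetonitrile moves the acetyl(methyl)amino member's barrier by +3.2 kcal/mol and the benzyl member's by +3.3 kcal/mol; the benzyl member's barrier less the acetyl(methyl)amino member's makes a gap of +1.6 kcal/mol before the change and of +1.7 kcal/mol after, a move of 0.1 kcal/mol.

Across 136 counted pairs of 153 reactions in this class, 1.8 kcal/mol is the median size of a barrier's move and 0.5 kcal/mol that of a gap's; eight of ten gaps move by 0.9 kcal/mol or less; the order that is called in the gas phase, in 99 pairs, stands in the conductor-like model of acetonitrile in 89, is turned round in none and is too close to call in 10; this pair is one of those counted.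

As for a further pair of this class, the gap in the conductor-like model of acetonitrile is usually found within 0.9 kcal/mol of the gap in the gas phase; the barriers themselves move at least twice as far: 1.8 kcal/mol in the median against 0.5 kcal/mol; none of these numbers says how accurate the continuum model is.

Worked on this pair: a move of 0.1 kcal/mol, within the 0.9 kcal/mol that eight of ten keep; and the order stands: the lower barrier is the acetyl(methyl)amino member's in the gas phase and in the conductor-like model of acetonitrile.

How often such an estimate holds was counted on some computed cases of the class; for further cases it may hold less often.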